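As drawn, the two partners are `[CH2:4]=[CH2:2]`, whose two methylene carbons C2 and C4 carry nothing but hydrogen, and `[H]/[N:9]=[C:3](/N=C)[O:1]C`. In the second partner the central carbon C3 bears three groups: the methoxy oxygen O1, the imino nitrogen N9 with its hydrogen H9, and a further nitrogen that is doubly bonded to a terminal methylene group. The products are `C=N[C:3]#[N:9]` and `[CH3:4][CH2:2][O:1]C`. Two bonds form, C2-O1 and C4-H9, and two bonds break, O1-C3 and H9-N9. The reacting atoms C2, C4, H9, N9, C3 and O1 make up a ring of six atoms at the transition state. The labelled reaction is `[CH2:4]=[CH2:2].C=N/[C:3](=[N:9]/[H])[O:1]C>>C=N[C:3]#[N:9].C[O:1][CH2:2][CH3:4]`.

From the structures alone, the forecaster reasoned that a strong carbon-oxygen single bond and a nitrogen-hydrogen bond would both have to be given up. It reasoned that the alkene would be a poor acceptor, with no polarization to help. The new triple bond and the ether were expected to compensate only in part, so the barrier was expected to lie above that of ordinary pericyclic additions. On the sequence, the forecaster thought of hydrogen as the mobile partner, which should travel at low cost. The oxygen was expected to reach a carbon that would become electrophilic only once the hydrogen had begun to add, so C4-H9 was expected to change before C2-O1. The forecaster judged the heavy-atom transfer to be the hard event, so the transition state should be late. The forecaster argued that the fragments would never separate into stable pieces, so a path in one stage without an intermediate was expected.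

Two conventions are needed for the walk along the path: what follows is electronic energy at B3LYP-D3(BJ)/def2-SVP in the gas phase wherever nothing else is named, with each barrier counted from the complex of the two partners, and the charges are IAO charges and the bond orders are of Wiberg's kind, in the IAO basis.

The place to begin is on the reactant side, where the four distances around the ring tell where oxygen and hydrogen stand between their old and their new partners. 25% into the stretch of the path in which the bonds change, the electronic energy at B3LYP-D3(BJ)/def2-SVP in the gas phase stands at 41.3 kcal/mol above the complex of the two partners; C4-H9 is 1.85 Å long (bond order 0.06), C2-O1 is 2.07 Å long (0.13), H9-N9 is 1.02 Å long (0.82), O1-C3 is 1.63 Å long (0.75).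

What to look at next is the hydrogen H9 between N9 and C4, and the oxygen O1 between C3 and C2, close to the top of the profile. 50% into that stretch the energy stands at 64.2 kcal/mol; C4-H9 is 1.35 Å long (bond order 0.47), C2-O1 is 1.90 Å long (0.49), H9-N9 is 1.34 Å long (0.39), O1-C3 is 1.83 Å long (0.40).

Where on this stretch is the saddle point? The transition state lies at 49% of the stretch of the path in which the bonds change. Regarding its position, the blind forecast that the transition state would be late does not hold: judged by how far the bond changes have come, the transition state is central.

Now the sequence of the two new bonds. C4-H9 reaches half of its change at 50% of the stretch of the path in which the bonds change, and C2-O1 reaches half of its change at 50% of that stretch. The blind forecast that C4-H9 would change before C2-O1 along the path stays open: the calculation does not settle it.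

As to the form of the profile, the forecast that the path would run in one stage holds: the path runs in one stage.

There remains the height of the climb. At the level of the geometry the calculation gives a barrier in electronic energy above the complex of the two partners at B3LYP-D3(BJ)/def2-SVP in the gas phase that comes to 64.5 kcal/mol. A single-point evaluation on the same geometries yields a barrier in electronic energy above the complex of the two partners at ωB97M-V/def2-TZVP//B3LYP-D3(BJ)/def2-SVP in the gas phase that comes to 72.9 kcal/mol. On the height, the blind forecast of 44.0 kcal/mol for the barrier in electronic energy above the complex of the two partners at B3LYP-D3(BJ)/def2-SVP in the gas phase lies 20.5 kcal/mol under the calculated value.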